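The groups at the reacting atoms can be read straight off `CC(C)(c1ccco1)[C:1]#[CH:3].C[S:7][OH:8]>>CC(C)(c1ccco1)/[CH:1]=[CH:3]/[S@@:7](C)=[O:8]`. The step drawn here, read from left to right, is a syn addition of a sulfenic acid to an alkyne over five centres, giving the vinyl sulfoxide. C1 is the inner carbon of the triple bond, and it carries a carbon bearing two methyl groups and a furan ring, joined through the ring carbon next to the ring oxygen. C3 is the end carbon of the alkyne and holds one hydrogen. In the partner, methanesulfenic acid, S7 bears a methyl group and O8, and O8 bears H8. Two bonds form: C3-S7 joins the sulfur to the end carbon, and C1-H8 forms as H8 passes from O8 to C1, while O8-H8 breaks. C1-C3, drawn triple in the alkyne, is drawn double in the product. The sulfur of the product bears its methyl group, C3 and O8, and its bond to O8 is drawn double. The product has the sulfur on C3 and the carbon substituent on C1 on opposite sides of the double bond, and the sulfur is drawn with a defined configuration. Every barrier here is an electronic energy at B3LYP-D3(BJ)/def2-SVP; the zero of every barrier is the separated molecules; the structures are the gas-phase ones throughout, and a solvent model is laid on them in single-point calculations. From the gas phase to a conductor-like polarizable continuum model of acetonitrile this step's barrier goes from 8.0 kcal/mol to 10.7 kcal/mol; that makes a shift of +2.7 kcal/mol. With 338 steps of this class counted, a median shift of +3.0 kcal/mol is found, and a span of +2.3 kcal/mol to +3.7 kcal/mol for eight of ten; this step, itself counted, lies within that span. As for a further step of this class, the estimate of the barrier in the conductor-like model of acetonitrile is the value in the gas phase plus 3.0 kcal/mol; the margin on that is 0.7 kcal/mol, the span's greatest distance from the median; such a margin leaves the continuum model's own error aside. Taking this step as the case, 8.0 kcal/mol plus 3.0 kcal/mol is 11.0 kcal/mol, and the calculation in the conductor-like model of acetonitrile has 10.7 kcal/mol, so that 0.3 kcal/mol lies between the two, inside the margin; without the 3.0 kcal/mol of the rule the gap is 2.7 kcal/mol.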